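Start with the azide, `CS(=O)(=O)[N:6]=[N+:4]=[N-:7]`. What sits on its atoms? N6 bears a methylsulfonyl group, N7 at the far end bears nothing, and N4 stands between them. Now take the alkene, `C[C:5](C=O)=[CH2:2]`. C5 carries a methyl group and a formyl group, while C2 is a bare methylene end. You have two unlike ends on each partner, and that gives you a fork.

How can the two molecules join? One way is this: `CS(=O)(=O)[N:6]=[N+:4]=[N-:7].C[C:5](C=O)=[CH2:2]>>CS(=O)(=O)[N:6]1[N:4]=[N:7][C@@:5](C)(C=O)[CH2:2]1`. Here N6-C2 forms and N7-C5 forms, and the path goes by the name substituted carbon at terminal nitrogen. The other way swaps the ends of the azide: `CS(=O)(=O)[N:6]=[N+:4]=[N-:7].C[C:5](C=O)=[CH2:2]>>CS(=O)(=O)[N:6]1[N:4]=[N:7][CH2:2][C@@:5]1(C)C=O`. Now N6-C5 forms and N7-C2 forms, and this path goes by the name substituted carbon at substituted nitrogen. Either way two bonds form, C2-C5 and N4-N6 drop to single bonds, and a five-membered ring closes, with C5 as a quaternary centre bearing its methyl and formyl groups.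

Which path should have the lower barrier, judging from the structures alone? The forecaster reasoned that the formyl group would polarize the alkene toward C2. It mistook N7 for the nucleophilic end of the azide and N6 for the electrophilic end, when in an azide the substituted nitrogen is the nucleophilic end and the terminal nitrogen the electrophilic one. On that premise, the forecaster expected that N7 would pair with C2 and that this pairing would put N6 on C5. The forecaster judged that this supposed electronic matching would outweigh the penalty of bringing the sulfonyl nitrogen to the substituted carbon. The forecaster expected that the substituted carbon at substituted nitrogen path would have the lower barrier.

Unless the sentence names something else, read every energy as electronic energy at ωB97M-V/def2-TZVP on geometries from B3LYP-D3(BJ)/def2-SVP in the gas phase and every barrier as measured from the separated molecules. On the two barriers, the blind forecast that the substituted carbon at substituted nitrogen path would have the lower barrier does not hold: the barrier in electronic energy above the separated molecules at ωB97M-V/def2-TZVP//B3LYP-D3(BJ)/def2-SVP in the gas phase on the substituted carbon at substituted nitrogen path, 19.8 kcal/mol, and that on the substituted carbon at terminal nitrogen path, 19.6 kcal/mol, are about the same.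

What do the two transition states look like? In each the reacting atoms form a ring of five atoms, and the carbonyl group on C5 is s-cis, with its oxygen on the same side of its bond to C5 as the double bond between C2 and C5. Charges are IAO charges and bond orders are Wiberg bond orders in the IAO basis, at B3LYP-D3(BJ)/def2-SVP. The transition state is early in both paths.

How even is the making of the two new bonds? You can read that from one number on each path. The calculation finds a synchronicity of 0.77 at the transition state of the substituted carbon at substituted nitrogen path, and beside it stands a synchronicity of 0.82 at the transition state of the substituted carbon at terminal nitrogen path. The two paths are about the same in the mean share of their change in bond order that the two forming bonds have made and the charge on N7, all at the transition state.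

Where, then, do the paths differ? Look at N6, the atom that bears the sulfonyl group: the charge on N6 at the transition state of the substituted carbon at substituted nitrogen path, -0.46 e, is more negative than that at the transition state of the substituted carbon at terminal nitrogen path, -0.41 e. Now go to the alkene carbons. One path places 0.02 e on C5 at the transition state of the substituted carbon at substituted nitrogen path beside -0.25 e on C2. The other path shows -0.06 e on C5 at the transition state of the substituted carbon at terminal nitrogen path beside -0.20 e on C2.

Back to the energies, then. The barrier in electronic energy above the separated molecules at ωB97M-V/def2-TZVP//B3LYP-D3(BJ)/def2-SVP in the gas phase of the substituted carbon at terminal nitrogen path and that of the substituted carbon at substituted nitrogen path lie 0.2 kcal/mol apart, which counts as about the same. The substituted carbon at terminal nitrogen path and the substituted carbon at substituted nitrogen path lie too close to name a winner.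

And what about the products of the two paths? The reaction energy in electronic energy between the separate, relaxed molecules of the two sides at ωB97M-V/def2-TZVP//B3LYP-D3(BJ)/def2-SVP in the gas phase on the substituted carbon at substituted nitrogen path, -25.0 kcal/mol, and that on the substituted carbon at terminal nitrogen path, -25.3 kcal/mol, are about the same.

Last, set the barriers side by side once again: the barrier in electronic energy above the separated molecules at B3LYP-D3(BJ)/def2-SVP in the gas phase on the substituted carbon at substituted nitrogen path, 11.7 kcal/mol, and that on the substituted carbon at terminal nitrogen path, 11.7 kcal/mol, are about the same.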